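In `C[O:1][C:2][CH2:8]c1cccc(Cl)c1>>C[O:1]/[CH:2]=[CH:8]/c1cccc(Cl)c1` one bond has to form, H8-C2, and one has to break, H8-C8. In the reactant C2 is bonded to O1 and C8 alone, while C8 bears the chlorophenyl ring and two hydrogens, H8 among them. C8-C2 rises to a double bond in the same step. The step drawn here, read from left to right, is a 1,2-shift of hydrogen in a singlet carbene. How high is the barrier to this shift, and what becomes of that number when the kind of energy or the level of theory changes?

For a start, here the level is ωB97M-V/def2-TZVP//B3LYP-D3(BJ)/def2-SVP in the gas phase, energies are told in electronic energy and a barrier is measured from the reactant at its lowest located minimum, save where something else is named. The calculation gives a barrier of 20.2 kcal/mol in electronic energy above the reactant at its lowest located minimum at ωB97M-V/def2-TZVP//B3LYP-D3(BJ)/def2-SVP in the gas phase. Zero-point energy is the energy of vibration that a molecule retains even in its lowest vibrational state. With that term included, the saddle point carries a barrier of 18.4 kcal/mol in electronic energy with zero-point energy above the reactant at its lowest located minimum at ωB97M-V/def2-TZVP//B3LYP-D3(BJ)/def2-SVP in the gas phase. Seen as a shift, going from electronic energy to electronic energy with zero-point energy at B3LYP-D3(BJ)/def2-SVP in the gas phase lowers the barrier, counted from the reactant at its lowest located minimum, by 1.8 kcal/mol. The next kind is enthalpy, with a barrier of 18.0 kcal/mol in enthalpy above the reactant at its lowest located minimum at ωB97M-V/def2-TZVP//B3LYP-D3(BJ)/def2-SVP in the gas phase. As a shift, going from electronic energy to enthalpy at B3LYP-D3(BJ)/def2-SVP in the gas phase lowers the barrier, counted from the reactant at its lowest located minimum, by 2.2 kcal/mol. Free energy in the harmonic treatment brings a barrier of 20.2 kcal/mol in free energy (harmonic, 1 atm) above the reactant at its lowest located minimum at ωB97M-V/def2-TZVP//B3LYP-D3(BJ)/def2-SVP in the gas phase. Here, going from electronic energy to free energy (harmonic, 1 atm) at B3LYP-D3(BJ)/def2-SVP in the gas phase moves the barrier, counted from the reactant at its lowest located minimum, by 0.0 kcal/mol: the two values count as about the same. The treatment of the low modes is the next thing to change, and the step then shows a barrier of 19.2 kcal/mol in free energy (low modes after Grimme, 1 atm) above the reactant at its lowest located minimum at ωB97M-V/def2-TZVP//B3LYP-D3(BJ)/def2-SVP in the gas phase. In the form of a shift, going from electronic energy to free energy (low modes after Grimme, 1 atm) at B3LYP-D3(BJ)/def2-SVP in the gas phase moves the barrier, counted from the reactant at its lowest located minimum, by 1.0 kcal/mol: the two values count as about the same. The standard state is the final term on this ladder. The harmonic treatment now gives a barrier of 20.2 kcal/mol in free energy (harmonic, 1 M) above the reactant at its lowest located minimum at ωB97M-V/def2-TZVP//B3LYP-D3(BJ)/def2-SVP in the gas phase. The Grimme treatment gives a barrier of 19.2 kcal/mol in free energy (low modes after Grimme, 1 M) above the reactant at its lowest located minimum at ωB97M-V/def2-TZVP//B3LYP-D3(BJ)/def2-SVP in the gas phase.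

What happens when the geometries stay and the electronic method changes? Level after level on the same structures (the saddle point and the minima on both sides, from B3LYP-D3(BJ)/def2-SVP), the barrier in electronic energy above the reactant at its lowest located minimum in the gas phase reads 18.5 kcal/mol at B3LYP-D3(BJ)/def2-SVP, 21.3 kcal/mol at B3LYP-D3(BJ)/6-31G(d), 19.5 kcal/mol at M06-2X/6-311+G(d,p), 20.0 kcal/mol at ωB97X-D/def2-TZVP and 20.2 kcal/mol at ωB97M-V/def2-TZVP. Against the geometry's own level, going from B3LYP-D3(BJ)/def2-SVP to B3LYP-D3(BJ)/6-31G(d)//B3LYP-D3(BJ)/def2-SVP, in electronic energy in the gas phase, raises the barrier, counted from the reactant at its lowest located minimum, by 2.8 kcal/mol. Taken against that reference again, going from B3LYP-D3(BJ)/def2-SVP to ωB97X-D/def2-TZVP//B3LYP-D3(BJ)/def2-SVP, in electronic energy in the gas phase, raises the barrier, counted from the reactant at its lowest located minimum, by 1.5 kcal/mol.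

Where does the step lead? The step has a -55.5 kcal/mol reaction energy in electronic energy between the minima at the two ends of the path at B3LYP-D3(BJ)/def2-SVP in the gas phase. The path shows a -50.1 kcal/mol reaction energy in electronic energy between the minima at the two ends of the path at ωB97M-V/def2-TZVP//B3LYP-D3(BJ)/def2-SVP in the gas phase.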